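Take the reactant end of the path, before any bond has started to change, and there are two molecules to look at: `C[N-:4][N+:8]#[C:9]C(F)(F)F.CC[C:6]#[CH:5]>>CC[c:6]1[n:4](C)[n:8][c:9](C(F)(F)F)[cH:5]1`. As drawn, from left to right, this step is a 1,3-dipolar cycloaddition of a nitrile imine to an alkyne.

Start with the nitrile imine `C[N-:4][N+:8]#[C:9]C(F)(F)F`, a short open chain. A methyl group sits on N4, and N4 carries the formal negative charge. N4 is bonded to N8, which carries the formal positive charge, and N8 is joined by a triple bond to C9. C9 bears a trifluoromethyl group, a carbon with three fluorines on it. So the two ends that react are N4 and C9, with N8 between them, and each end already has one carbon group attached.

The alkyne `[CH:5]#[C:6]CC` is a chain of four carbons with its triple bond at one end, between C5 and C6. C5 is the terminal carbon and carries one hydrogen. C6 carries an ethyl group, attached through its methylene end. Nothing else sits on either alkyne carbon.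

Now read across the arrow. C9-C5 forms, and N4-C6 forms. Those two new bonds join the ends of the chain to the two alkyne carbons, and a ring of five atoms closes: the pyrazole `CC[c:6]1[cH:5][c:9](C(F)(F)F)[n:8][n:4]1C`, which runs N4, N8, C9, C5, C6 and back to N4. Nothing is lost from the molecules in this step, and every atom keeps the neighbours it had. The bond C9-N8, drawn triple in the reactant, and the bond C5-C6, drawn triple in the alkyne, both end up as ring bonds, and N8-N4 stands in the same ring. The product as drawn carries no formal charges.

The groups stay where they started. As drawn, the alkyne carbon with the ethyl group meets the nitrogen with the methyl group, and the alkyne carbon with the hydrogen meets the carbon with the trifluoromethyl group. In the product the methyl group is on N4, the ethyl group is on the neighbouring C6, the hydrogen is on C5, and the trifluoromethyl group is on C9. N8 carries no group at either end of the path.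

Counted from the complex of the two partners, the energies are electronic, at B3LYP-D3(BJ)/def2-SVP in the gas phase; how far a bond has come is measured by the share made of its change in Wiberg bond order from end to end of the path. The step has a barrier of 9.7 kcal/mol and a reaction energy of -110.9 kcal/mol. The saddle point in numbers: C9-C5 2.28 Å (bond order 0.23) and N4-C6 2.59 Å (bond order 0.14). The 149 steps of its class, computed alike, have a median of 15% for how far the two forming bonds have come at the saddle point, and eight of ten lie between 13% and 17%; here it is 14% on the mean: this step lies at the lower edge of that span, within a point of its end. Up to a reaction energy of -107.9 kcal/mol, their median, these steps make up the more downhill half, with saddle points at a median of 14%; the other half at 16%: 2 points apart, the more downhill half the less far along, but step by step the tie is weak (a correlation of +0.44 between reaction energy and progress; under +0.50): in this class the two halves do not part clearly; this step is of the more downhill half. Three classes, computed alike and ordered by their median reaction energies, each with that median and, behind it, the median of how far the bonds have come at its saddle points: this step's own class, 149 steps: -107.9 kcal/mol, 15%; 43 steps of the kind a retro-Diels-Alder loss of an alkene from a bicyclooctadiene to an arene: -10.3 kcal/mol, 50%; 284 steps of the kind a four-electron ring opening of a 1-azetine: -6.2 kcal/mol, 46%. On a next step of this step's class allow for 2 points to either side of the class's median: eight of ten or more of its steps lie within that.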